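`Clc1ccc(/[CH:2]=[S+:7]/[O-:9])cc1.c1cc([C:4]#[CH:1])co1>>Clc1ccc([C@@H:2]2[S:7][O:9][C:4](c3ccoc3)=[CH:1]2)cc1`

`Clc1ccc(/[CH:2]=[S+:7]/[O-:9])cc1.FC(F)(F)[C:4]#[CH:1]>>FC(F)(F)[C:4]1=[CH:1][C@H:2](c2ccc(Cl)cc2)[S:7][O:9]1`

Read from left to right, both reactions drawn here are of one class: each is a 1,3-dipolar cycloaddition of a sulfine (a thiocarbonyl oxide) to an alkyne.

Both the 3-furyl member and the trifluoromethyl member start from one and the same sulfine. In it, C2 carries a hydrogen and a para-chlorophenyl ring and is double-bonded to S7; S7 bears a formal positive charge and holds O9, which bears a formal negative charge. The partner in each member is a terminal alkyne, with C1 carrying a hydrogen and triple-bonded to C4. Two bonds form: C2-C1 and O9-C4. No bond breaks outright: C2-S7 drops to a single bond and C1-C4 drops to a double bond, and the formal charges on S7 and O9 are gone from the drawn product. The one group that is changed sits directly on C4, an atom that gains a bond. In the 3-furyl member it is a furan ring attached through a carbon that has no bond to the ring oxygen; in the trifluoromethyl member it is a carbon carrying three fluorines. C1, the neighbour of C4, keeps its hydrogen in both members. Each product is a five-membered ring of C2, S7, O9, C4 and C1, with a neutral sulfur between C2 and O9 and a double bond between C4 and C1. C2 is a stereocentre in the drawn products, bearing the para-chlorophenyl ring and its hydrogen.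

Electronic energy and the gas phase hold for every barrier here; a barrier means, for both members, the height above the separated molecules; a gap is called only where it is larger than 1.0 kcal/mol; the energies at both levels rest on the geometries optimised at B3LYP-D3(BJ)/def2-SVP. At B3LYP-D3(BJ)/def2-SVP one finds a barrier of 8.7 kcal/mol for the 3-furyl member and of 8.3 kcal/mol for the trifluoromethyl member; the gap, 0.4 kcal/mol, is too close to call. For the 3-furyl member the barrier at ωB97M-V/def2-TZVP is 18.2 kcal/mol, for the trifluoromethyl member it is 17.0 kcal/mol, a gap of 1.2 kcal/mol with the trifluoromethyl member as the lower. The 3-furyl member's barrier moves by +9.5 kcal/mol from B3LYP-D3(BJ)/def2-SVP to ωB97M-V/def2-TZVP, the trifluoromethyl member's by +8.7 kcal/mol; the gap, the trifluoromethyl member's barrier less the 3-furyl member's, goes from -0.4 kcal/mol to -1.2 kcal/mol: a move of 0.8 kcal/mol. Across 562 counted pairs of 457 reactions in this class, by size, the median move is 10.3 kcal/mol for a barrier and 0.5 kcal/mol for a gap, and eight gaps of ten move by 1.1 kcal/mol or less; where the gap is called at B3LYP-D3(BJ)/def2-SVP, in 276 pairs, the order holds at ωB97M-V/def2-TZVP in 214, turns in none and is too close to call in 62; this pair is one of those counted. For a further pair of this class, the gap at B3LYP-D3(BJ)/def2-SVP stands for the gap at ωB97M-V/def2-TZVP, give or take 1.1 kcal/mol in eight cases of ten; against a gap's 0.5 kcal/mol, a barrier's own median move is 10.3 kcal/mol: twice as much or more; none of these numbers says how accurate either level is. Here the gap moves by 0.8 kcal/mol and so lies within the 1.1 kcal/mol that eight of ten keep; too close to call at B3LYP-D3(BJ)/def2-SVP, the pair's order is called at ωB97M-V/def2-TZVP: the trifluoromethyl member has the lower barrier.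

How often such an estimate holds was counted on some computed cases of the class; for further cases it may hold less often.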